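`C[BH-:1](C)[N+:3](C(F)F)=[C:2](C)C>>C[B:1](C)[N:3](C(F)F)[CH:2](C)C`

`C[BH-:1](C)[N+:3](c1ccoc1)=[C:2](C)C>>C[B:1](C)[N:3](c1ccoc1)[CH:2](C)C`

The two reactions shown share their class: either one, taken from left to right as drawn, is a hydride shift from boron to carbon in the Lewis adduct of a borane and an imine.

The single change between the two structures stands on N3: the difluoromethyl member carries a difluoromethyl group there, and the 3-furyl member carries a 3-furyl ring, a five-membered ring with one oxygen atom. The left-hand side of each reaction is one molecule, in which B1 bears two methyl groups and H1 and is bonded to N3. N3 is doubly bonded to C2, which bears two methyl groups of its own. B1 has a formal negative charge and N3 a formal positive charge. The right-hand side is again one molecule, now neutral, with a three-coordinate B1 and with N3 bearing three single bonds. For both members, H1-C2 forms, B1-H1 is lost, and C2-N3 drops to a single bond. The changed group stands directly on N3 on both sides of each reaction, and N3 is an end of the C2-N3 bond. The atom that attaches the group lies two bonds from C2 and two bonds from B1. The fluorine atoms of the difluoromethyl member stand on the carbon bonded to N3. In the 3-furyl member a ring carbon is bonded to N3, and one further ring carbon separates it from the ring oxygen.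

A difference of 1.0 kcal/mol or less is too close to call; above that, the lower reaction energy is the more negative or less positive one; neither the kind of energy nor the medium changes: each number is an electronic reaction energy in the gas phase; right-hand side less left-hand side, taken between the reactant and the product, each at its lowest located minimum: that is either member's reaction energy; the same structures, those optimised at B3LYP-D3(BJ)/def2-SVP, are used at both levels.

At M06-2X/def2-TZVP the reaction energy of the difluoromethyl member is -37.0 kcal/mol and that of the 3-furyl member -33.2 kcal/mol: a difference of 3.8 kcal/mol, and the difluoromethyl member lies lower.

Taken at ωB97M-V/def2-TZVP, the reaction energy is -36.4 kcal/mol in the difluoromethyl member's case and -32.8 kcal/mol in the 3-furyl member's: a difference of 3.6 kcal/mol, and the difluoromethyl member lies lower.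

The difference, the 3-furyl member's reaction energy less the difluoromethyl member's, is what a formal exchange would cost or give: the 3-furyl member's reaction forwards together with the difluoromethyl member's backwards.

The difluoromethyl member's reaction energy shifts by +0.6 kcal/mol between M06-2X/def2-TZVP and ωB97M-V/def2-TZVP; the 3-furyl member's shifts by +0.4 kcal/mol; with its sign, the difference is +3.8 kcal/mol before and +3.6 kcal/mol after the change, 0.2 kcal/mol apart.

For 115 pairs from 80 reactions of the class, the median shift of a reaction energy is 0.6 kcal/mol in size, the median change of a difference 0.2 kcal/mol; eight in ten differences change by 0.4 kcal/mol or less; a lower member is named at M06-2X/def2-TZVP in 82 pairs; at ωB97M-V/def2-TZVP that member stays lower in 78, gives way in none, and the call is too close in 4; this pair was itself counted.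

If a further pair from the class is to be judged, no correction is applied: the difference at M06-2X/def2-TZVP is taken over at ωB97M-V/def2-TZVP, and eight times out of ten that misses by 0.4 kcal/mol or less; of the 82 ranked pairs the ranking survives in 78; for a single reaction energy the median shift is 0.6 kcal/mol, two times the difference's 0.2 kcal/mol or more; whether either level is right in itself, these counts do not say.

This pair: a change of 0.2 kcal/mol in the difference, within the 0.4 kcal/mol that covers eight pairs in ten; and the difluoromethyl member keeps the lower reaction energy from M06-2X/def2-TZVP to ωB97M-V/def2-TZVP.

How often such an estimate holds was counted on some computed cases of the class; for further cases it may hold less often.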